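Start from what sits on the reacting atoms in `C[Se@:8](=[O:5])[C:7](C)(CCC(F)F)[CH3:6]>>C[Se:8][OH:5].C[C:7](CCC(F)F)=[CH2:6]`. The step drawn here, read from left to right, is a selenoxide syn elimination. Se8 carries a methyl group, C7 and O5, with O5 drawn on a double bond, and Se8 is drawn as a stereocentre. C7 carries Se8, C6, a methyl group and a chain of two methylene units ending in a carbon with two fluorines. C6 is a methyl carbon, and H6 is one of its three hydrogens. Now the changes, one bond at a time. H6 passes from C6 to O5: the H6-O5 bond forms and the H6-C6 bond breaks. The C7-Se8 bond breaks in the same step. C6-C7 rises to a double bond. Two molecules come out of the one. The selenium product is `C[Se:8][OH:5]`, where Se8 has a single bond to O5 and O5 bears the former H6. The other product is the alkene `[CH2:6]=[C:7](C)CCC(F)F`, where C7 bears the methyl group and the fluorinated chain, and C6 is a methylene end.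

Every barrier here is an electronic energy at B3LYP-D3(BJ)/def2-SVP; the zero of every barrier is the reactant at its lowest located minimum; nothing was optimised in a solvent model: the gas-phase geometries are kept, and the energy in such a model is computed on them as they are. This step's barrier stands at 19.2 kcal/mol in a conductor-like polarizable continuum model of acetonitrile and at 19.0 kcal/mol in the SMD (solvation model based on density) continuum model of acetonitrile: the change of model shifts the barrier by -0.2 kcal/mol. With 148 steps of this class counted, eight of ten shifts lie from -0.7 kcal/mol to -0.1 kcal/mol, around a median of -0.4 kcal/mol; this step is not one of the counted; it lies within that span. If a further step of this class is in question, the estimate of the barrier in the SMD model of acetonitrile is the value in the conductor-like model of acetonitrile less 0.4 kcal/mol; that estimate has a margin of 0.3 kcal/mol (so far does the span reach from its median); the margin takes up the spread of the shift: how near a continuum model comes to a real solvent is another matter; at 0.3 kcal/mol the margin is over half of the median's 0.4 kcal/mol: the rule says which way the barrier shifts rather than how far. Carried out on this step, the rule gives 19.2 kcal/mol less 0.4 kcal/mol, that is 18.8 kcal/mol, and the calculation in the SMD model of acetonitrile has 19.0 kcal/mol, a distance of 0.2 kcal/mol, inside the margin; with nothing taken off the gap would be the same, 0.2 kcal/mol.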